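In `CC(C)[N:4]=[N+:1]=[N-:8].C[C:9]#[CH:2]>>CC(C)[n:4]1[n:1][n:8][c:9](C)[cH:2]1`, the bonds to be made are N4-C2 and N8-C9. The step drawn here, read from left to right, is a 1,3-dipolar cycloaddition of an azide to an alkyne.

What are the two molecules on the left? One is isopropyl azide, a chain of three nitrogens, N4, N1 and N8, in which N1 carries a formal positive charge and N8 a formal negative charge. The other is propyne, with a triple bond between C2 and C9.

What stands on the right? One molecule, a five-membered ring of three adjacent nitrogens and two carbons, in the order N4, N1, N8, C9, C2.

What is gone on the product side? The triple bond of the alkyne and the two formal charges of the azide; no atom leaves its partner.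

What sits at the reacting atoms? The isopropyl group stands on N4, a hydrogen on C2 and a methyl group on C9, while N8 bears no substituent.

Both levels are run on one set of geometries, from B3LYP-D3(BJ)/def2-SVP; all energies are electronic energies in the gas phase; a reaction energy is the difference between the separate, relaxed molecules of the two sides. At M06-2X/def2-TZVP this step's reaction energy is -70.3 kcal/mol; at ωB97M-V/def2-TZVP it is -73.7 kcal/mol; the shift is -3.4 kcal/mol. Within the class, over 427 counted steps, the same change of level shifts the reaction energy by -3.5 kcal/mol in the median, by -4.5 kcal/mol to -3.1 kcal/mol in eight of ten; this step is among those counted and lies inside that span. For a further step in this class, the class's rule gives its reaction energy at ωB97M-V/def2-TZVP as the one at M06-2X/def2-TZVP less 3.5 kcal/mol, allowing 1.0 kcal/mol, that span's farthest reach from its median; such a margin covers the move from one level to the other and says nothing of the error left at the second. Applied to this step, the rule turns -70.3 kcal/mol into -73.8 kcal/mol (less 3.5 kcal/mol); the calculation at ωB97M-V/def2-TZVP has -73.7 kcal/mol, 0.1 kcal/mol away, inside the margin.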